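How do I read this step from its structures, and what can I say about its barrier?

Start with what sits around the reacting atoms in `C[B:8](C)[CH2:3][C:7](c1ccccc1)=[O:6]>>C[B:8](C)[O:6][C:7](c1ccccc1)=[CH2:3]`. As drawn, from left to right, this step is a 1,3-shift of boron from carbon to oxygen in an alpha-boryl ketone.

On the left, B8 bears two methyl groups, and C3 is its third substituent. C3 is a methylene carbon with two hydrogens, and it is bonded to the carbonyl carbon C7. C7 carries a phenyl ring and is double-bonded to O6, the ketone oxygen, which has no other neighbour. C3 and O6 are both attached to C7, so the carbon that holds boron on the left and the oxygen that holds it on the right are one atom apart. No atom on either side is drawn with a formal charge.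

Now read across the arrow. The bond B8-O6 forms and the bond B8-C3 breaks. C3-C7 rises to a double bond, and C7-O6 drops to a single bond. The two methyl groups remain on B8, the phenyl ring remains on C7, and the two hydrogens remain on C3. B8 has three substituents on both sides. C7 has the same three neighbours on both sides: C3, O6 and the phenyl ring. What differs at C7 is which of its two bonds, to C3 or to O6, is drawn double. What is new in the product is the link from boron to oxygen and a terminal methylene: O6 now bridges B8 and C7.

In this class one molecule passes through the saddle point; level, geometries and harmonic frequencies: B3LYP-D3(BJ)/def2-SVP, gas phase; both barriers count from the reactant at its lowest located minimum. Zero-point energy is what a molecule's vibrations keep at absolute zero; a barrier takes in its change from starting point to saddle point. 8.9 kcal/mol in electronic energy, 8.8 kcal/mol with zero-point energy: a correction of -0.1 kcal/mol. Four in five of 59 counted reactions of the class show a correction from -2.0 kcal/mol to -0.1 kcal/mol, median -0.8 kcal/mol. What to try on a further reaction of the class: take off 0.8 kcal/mol, allow a margin of 1.2 kcal/mol; at least four cases in five stayed inside that. 8.9 kcal/mol less 0.8 kcal/mol leaves 8.1 kcal/mol; computed: 8.8 kcal/mol; the gap, 0.7 kcal/mol, lies inside the margin.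

How often such an estimate holds was counted on some computed cases of the class; for further cases it may hold less often.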